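Start with what sits on the atoms that will react. In `CO[C:5](C)=[C:6]=O` the carbon C5 carries a methoxy group and a methyl group, and it is double-bonded to C6, the central carbon, which in turn is double-bonded to an oxygen. In `BrC=[C:9]=[O:4]` the central carbon is C9. It is double-bonded to O4 on one side and, on the other, to a carbon that bears the bromine. So you have one partner with two groups on its outer carbon and one partner with a single bromine on its outer carbon.

Now put the two side by side, as the step is drawn: `BrC=[C:9]=[O:4].CO[C:5](C)=[C:6]=O>>CO[C@:5]1(C)/[C:9](=C\Br)[O:4][C:6]1=O`.

The step drawn here, read from left to right, is a [2+2] cycloaddition of two ketenes to a 4-alkylidene beta-lactone (the diketene type).

What can you read off that drawing? C5-C9 forms and C6-O4 forms. C5-C6 drops to a single bond, and C9-O4 drops to a single bond. The drawn product holds a four-membered ring. Its members are C5, C9, O4 and C6. The methoxy and methyl groups stay on C5, C6 keeps its outer oxygen, and C9 keeps its double bond to the carbon that bears the bromine.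

What would you predict from these structures alone? The forecaster reasoned from the drawing and from nothing else. It thought that the methoxy and methyl groups would push electron density onto C5. It reasoned that the bromine would make C9 a strong electrophile. So C5 should donate into C9, and O4 should gain negative charge as that happens. The forecaster concluded that this charge separation would then drive O4 onto C6. Along the path, then, C5-C9 would come clearly in front, and C6-O4 would trail it. The forecaster expected a single transition state with a path in two stages, the ring snapping shut only behind the saddle. It expected that saddle to sit centrally on the path, with C5-C9 at an intermediate distance and C6-O4 still long. The forecaster reasoned that the match between the partners would keep the barrier down, and that losing both ketene units and closing the ring would still cost something. It guessed a figure for the barrier on those terms.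

Now walk along the path with the calculation. What follows is electronic energy at B3LYP-D3(BJ)/def2-SVP in the gas phase wherever nothing else is named, with each barrier counted from the complex of the two partners. By bond order is meant the Wiberg bond order in the IAO basis.

What is there to look at in the molecule? Two contacts matter, C5-C9 and C6-O4, each with a distance and a bond order.

At 24% of the stretch of the path in which the bonds change the electronic energy at B3LYP-D3(BJ)/def2-SVP in the gas phase is 15.8 kcal/mol above the complex of the two partners, with C5-C9 at 2.13 Å (bond order 0.27), C6-O4 at 2.51 Å (0.06).

Where does the transition state lie?

The transition state comes at 33% of the stretch of the path in which the bonds change.

How high is it? The calculation finds a barrier in electronic energy above the complex of the two partners at B3LYP-D3(BJ)/def2-SVP in the gas phase that comes to 17.1 kcal/mol. Beside that number stands a barrier in electronic energy above the complex of the two partners at ωB97M-V/def2-TZVP//B3LYP-D3(BJ)/def2-SVP in the gas phase that comes to 18.7 kcal/mol.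

On the height of the saddle: the blind forecast of 17.0 kcal/mol for the barrier in electronic energy above the complex of the two partners at B3LYP-D3(BJ)/def2-SVP in the gas phase was 0.1 kcal/mol too low, which counts as a hit.

The blind forecast that the transition state would be central does not hold: judged by how far the bond changes have come, the transition state is early.

Do the two bonds change together or one after the other? Take the saddle, then the whole stretch.

C5-C9 is further along than C6-O4 at the transition state.

C5-C9 is half changed at 37% of the stretch of the path in which the bonds change, and C6-O4 is half changed at 67% of that stretch.

As for the sequence, the blind forecast that C5-C9 would change before C6-O4 along the path holds: along the path C5-C9 changes before C6-O4.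

The forecast that the path would run in two stages does not hold: along the path the bonds change in one stage.

Now go on to the ring itself, and look at the same two contacts once more.

At 99% of the stretch of the path in which the bonds change the electronic energy at B3LYP-D3(BJ)/def2-SVP in the gas phase is 22.3 kcal/mol below the complex of the two partners, with C5-C9 at 1.53 Å (bond order 0.92), C6-O4 at 1.43 Å (0.91).

The point at 99% of that stretch is not the path's end: its energy stands 12.7 kcal/mol above the minimum at the product end of the path.

The calculation gives a reaction energy in electronic energy between the minima at the two ends of the path at B3LYP-D3(BJ)/def2-SVP in the gas phase that comes to -35.0 kcal/mol.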